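What has to be known here, and what can a drawing alone supply? Begin with the drawing: `O=S1(N(C/C(=C\C(=O)[O-])c2ccccc12)Cc1cccc([N+:7]([O-:3])=O)c1)=O.[CH3:1][Br:2]>>O=S1(=O)N(Cc2cc([N+:7]([O:3][CH3:1])=O)ccc2)C/C(c2ccccc21)=C\C(=O)[O-].[Br-:2]`.

The forecaster thought that the nitro oxygen O3 was a very poor nucleophile. It reasoned that the lone pairs of O3 were held tightly by N7. It judged that the real negative charge lay on the distant carboxylate, and that this gave the nitro group only a modest boost through space. The forecaster reasoned that the step must separate charge and be strongly uphill. Such a step should have a late, product-like transition state. C1-Br2 should therefore be stretched well beyond its normal length. O3-C1 should remain long despite that late character, because O3 would be a weak donor. The forecaster pictured a methyl cation held between two weak partners. For the barrier, the forecaster reasoned that the feeble oxygen would add to the cost of displacing bromide. It assumed that joining two separated molecules would add a further penalty in free energy.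

What can be read off with no calculation at all? O3-C1 forms, C1-Br2 breaks, and bromine leaves as an anion. In the product O3 carries the methyl group, N7 keeps its formal positive charge, and the carboxylate stands as drawn.

Everything else needs numbers. As drawn, the step is a displacement of halide from an alkyl halide by an anion. OrbMol v2 (a neural network potential) supplied both geometries and energies. The scale is gas-phase free energy (Grimme's treatment of low modes, at 298 K and 1 atm), from the isolated molecules, if nothing else is said.

What is the balance between the two sides? The computation shows a 56.7 kcal/mol reaction energy, between the separated, relaxed molecules of the two sides. And how high is the step itself? It comes out with a 44.4 kcal/mol barrier. The blind forecast of 44.0 kcal/mol for the barrier turned out 0.4 kcal/mol too low. The path was followed from a single initial conformer.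

A barrier says nothing yet about the structure at the top, so the geometry has to be asked for separately. How are the three reacting atoms lined up? The optimised structure has O3-C1-Br2 at 172° at the saddle point. Before any talk of bond orders or charges, their meaning must be fixed: Wiberg bond orders and charges stem from GFN2-xTB.

Has anything moved between the two partners? The substrate has given up charge at the saddle point, and the bromomethane has taken up charge at the transition state. And what of N7-O3, the bond beside the attacking atom? The computed structure has a bond order of 1.16 for N7-O3 at the saddle point.

The leaving bromine is the next question: how far apart are C1 and Br2? Bromomethane enters with C1-Br2 measuring 1.94 Å at the start of the path. Against that stand a bond order of 0.22 for C1-Br2 in the transition state and C1-Br2 measuring 2.66 Å at the saddle point. The forecast of 2.55 Å for C1-Br2 lay 0.11 Å too short.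

One bond remains to be checked, and the reference has to come from the other side: what does O3-C1 measure once it is made? The calculation returns O3-C1 measuring 1.48 Å at the path's product end. Opposite that stand a bond order of 0.64 for O3-C1 at the transition state and O3-C1 measuring 1.72 Å in the transition state. The guess of 2.00 Å for O3-C1 proved 0.28 Å too long. The potential approximates ωB97M-V in def2-TZVPD.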